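What could the forecaster see, and what not? It saw the two reactants, `C[C:6]#[N:1]` and `C[C:2](C)([O:9]O)[CH3:8]`, the two products, `C[C:2](C)=[CH2:8]` and `C/[C:6](=[N:1]/[H])[O:9]O`, and the bonds that change. It saw no energy, no length and no bond order of the calculation.

What do the drawn structures say? In the hydroperoxide, O9 sits on C2, a carbon that bears three methyl groups, and H8 is a hydrogen of the methyl carbon C8. In the nitrile, C6 is triply bonded to N1. Between the reactants and the products, C2-O9 breaks and C8-H8 breaks, while O9-C6 forms and H8-N1 forms. C2-C8 rises to a double bond, and C6-N1 drops to a double bond. The reacting atoms C2, C8, H8, N1, C6 and O9 make up a ring of six atoms at the transition state.

How did the forecaster reason toward the lengths? The forecaster reasoned that the carbon-oxygen bond at the tertiary carbon could ionise with some ease. It expected positive character on that carbon and anionic character on the departing oxygen. The forecaster thought that nitrogen would become basic only once oxygen had begun to bond to the nitrile carbon. The hydrogen was therefore expected to be only partly transferred from its carbon. The new carbon-oxygen bond was expected to be still long at the saddle point.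

How did it reason toward the barrier? The forecaster judged the nitrile a weak base and a middling electrophile, and it expected the bending of the cyano group to be costly. It thought that a ring of six would relieve part of the cost of an uncatalysed elimination, but that the poor acceptor would keep the barrier large.

Where did it place the transition state? The forecaster argued that partial changes in all the bonds should give a central transition state.

Bond orders (Wiberg, IAO basis) and IAO charges are ours, at B3LYP-D3(BJ)/def2-SVP on the geometries of the RGD1 data set. The saddle point and the energies are that set's own: electronic energies at B3LYP-D3/TZVP in the gas phase, each side as the set optimised it, each molecule on its own. The set assigned the saddle point to this reaction with a trained classifier, and it reports no path followed from it at a DFT level.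

What does the hydrogen look like at the saddle point? The optimised structure has a C8-H8 distance of 1.22 Å at the transition state. On this carbon-hydrogen bond, the forecast of 1.30 Å for C8-H8 was 0.08 Å too long, which counts as a hit. Toward nitrogen there is an H8-N1 distance of 1.58 Å.

And the oxygen? The calculation finds an O9-C6 distance of 1.67 Å. The forecast of 1.85 Å for O9-C6 was 0.18 Å too long. On the side that O9 leaves, the saddle point shows a C2-O9 distance of 2.42 Å.

How far has each bond come? For the two breaking bonds, C2-O9 has made 79% of its change in bond order, and C8-H8 has made 37% of its change in bond order. For the two forming bonds, O9-C6 has made 60% of its change in bond order, and H8-N1 has made 27% of its change in bond order. C2-O9 is further along than O9-C6 at the transition state. Over the whole set, the four forming and breaking bonds have made 51% of their change in bond order on average at the transition state. As to the position of the saddle point, the blind forecast that the transition state would be central holds: the transition state is central.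

How do the two sides compare in energy? The computed balance is a reaction energy of 8.1 kcal/mol. For the way back there is a reverse barrier above the separate products that comes to 55.2 kcal/mol.

How high is the saddle point? In the forward direction the data set has a barrier above the separate reactants that comes to 63.3 kcal/mol. Against that height, the blind forecast of 52.0 kcal/mol for the barrier was 11.3 kcal/mol too low.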